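Which groups sit on or next to the reacting atoms of `FC(F)(F)/[C:6]([CH:5]=[CH2:7])=[CH:2]\CCC/[CH:4]=[CH:3]/Cl>>FC(F)(F)[C:6]1=[CH:5][CH2:7][C@H:3](Cl)[C@H:4]2CCC[C@@H:2]12`? C6 carries the trifluoromethyl group and C3 carries the chlorine. C2 and C4 each hold one end of a chain of three methylene groups. C5 carries a single hydrogen, and C7 is a methylene end. As drawn, from left to right, this step is an intramolecular Diels-Alder reaction.

What must change? C7-C3 and C2-C4 form, C5-C6 rises to a double bond, and C7-C5, C6-C2 and C3-C4 each drop to a single bond. The product has a six-membered ring fused to a five-membered ring. The transition state of this path has a cis ring fusion.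

What would one guess before any calculation? The forecaster reasoned that the trifluoromethyl group would make the diene electron-poor. It thought the chlorine would act as a weak donor. The forecaster judged the partners poorly matched electronically, and it expected that to push the barrier up. It reasoned that the tether would help by holding the reacting ends near each other. It expected some cost from bending the diene. For the overall energy, the forecaster reasoned that two pi bonds becoming two sigma bonds would release energy. It expected the lost conjugation of the diene to moderate that release.

Fixing the terms comes before any number: unless the sentence names something else, read every energy as electronic energy at ωB97M-V/def2-TZVP on geometries from B3LYP-D3(BJ)/def2-SVP in the gas phase and every barrier as measured from the reactant at its lowest located minimum. What is the height, then? The calculation arrives at a 26.7 kcal/mol barrier at ωB97M-V/def2-TZVP//B3LYP-D3(BJ)/def2-SVP in the gas phase, in electronic energy, above the reactant at its lowest located minimum. The blind forecast of 23.0 kcal/mol for the barrier in electronic energy above the reactant at its lowest located minimum at ωB97M-V/def2-TZVP//B3LYP-D3(BJ)/def2-SVP in the gas phase came out 3.7 kcal/mol too low.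

What does the bare electronic energy leave out? Zero-point energy is the vibrational energy that a molecule keeps even at absolute zero. With that term included, the saddle point stands at a 27.4 kcal/mol barrier at ωB97M-V/def2-TZVP//B3LYP-D3(BJ)/def2-SVP in the gas phase, in electronic energy with zero-point energy, above the reactant at its lowest located minimum. Enthalpy comes next, with a 26.2 kcal/mol barrier at ωB97M-V/def2-TZVP//B3LYP-D3(BJ)/def2-SVP in the gas phase, in enthalpy, above the reactant at its lowest located minimum. The free energy brings a 29.8 kcal/mol barrier at ωB97M-V/def2-TZVP//B3LYP-D3(BJ)/def2-SVP in the gas phase, in free energy (harmonic, 1 atm), above the reactant at its lowest located minimum. A separate treatment of the low modes brings a 28.9 kcal/mol barrier at ωB97M-V/def2-TZVP//B3LYP-D3(BJ)/def2-SVP in the gas phase, in free energy (low modes after Grimme, 1 atm), above the reactant at its lowest located minimum. Does the standard state matter? The harmonic treatment gives a 29.8 kcal/mol barrier at ωB97M-V/def2-TZVP//B3LYP-D3(BJ)/def2-SVP in the gas phase, in free energy (harmonic, 1 M), above the reactant at its lowest located minimum, and the low-mode treatment gives a 28.9 kcal/mol barrier at ωB97M-V/def2-TZVP//B3LYP-D3(BJ)/def2-SVP in the gas phase, in free energy (low modes after Grimme, 1 M), above the reactant at its lowest located minimum.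

What if only the method changes? The barrier in electronic energy above the reactant at its lowest located minimum in the gas phase, always with the saddle point and the minima on both sides as optimised at B3LYP-D3(BJ)/def2-SVP, comes to 22.3 kcal/mol at B3LYP-D3(BJ)/def2-SVP, 24.9 kcal/mol at M06-2X/6-311+G(d,p), 28.7 kcal/mol at ωB97X-D/def2-TZVP and 26.7 kcal/mol at ωB97M-V/def2-TZVP. How far does each stand from the geometry's own level? With B3LYP-D3(BJ)/def2-SVP as the reference, M06-2X/6-311+G(d,p)//B3LYP-D3(BJ)/def2-SVP gives a barrier, counted from the reactant at its lowest located minimum, that is 2.6 kcal/mol higher, in electronic energy in the gas phase. Likewise, with B3LYP-D3(BJ)/def2-SVP as the reference, ωB97X-D/def2-TZVP//B3LYP-D3(BJ)/def2-SVP gives a barrier, counted from the reactant at its lowest located minimum, that is 6.4 kcal/mol higher, in electronic energy in the gas phase.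

Does a solvent continuum move the barrier? Going from the gas phase to a conductor-like polarizable continuum model of acetonitrile at B3LYP-D3(BJ)/def2-SVP, in electronic energy, moves the barrier, counted from the reactant at its lowest located minimum, by 0.2 kcal/mol: the two values count as about the same. For acetonitrile once again, going from the gas phase to the SMD (solvation model based on density) continuum model of acetonitrile at B3LYP-D3(BJ)/def2-SVP, in electronic energy, moves the barrier, counted from the reactant at its lowest located minimum, by 0.0 kcal/mol: the two values count as about the same. Turning to toluene, going from the gas phase to a conductor-like polarizable continuum model of toluene at B3LYP-D3(BJ)/def2-SVP, in electronic energy, moves the barrier, counted from the reactant at its lowest located minimum, by 0.1 kcal/mol: the two values count as about the same. Likewise, going from the gas phase to the SMD (solvation model based on density) continuum model of toluene at B3LYP-D3(BJ)/def2-SVP, in electronic energy, moves the barrier, counted from the reactant at its lowest located minimum, by 0.1 kcal/mol: the two values count as about the same.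

Where does the step lead? The path ends with a -39.8 kcal/mol reaction energy at ωB97M-V/def2-TZVP//B3LYP-D3(BJ)/def2-SVP in the gas phase, in electronic energy, between the minima at the two ends of the path. Beside it stands a -35.2 kcal/mol reaction energy at B3LYP-D3(BJ)/def2-SVP in the gas phase, in electronic energy, between the minima at the two ends of the path. The calculation also has a -45.9 kcal/mol reaction energy at ωB97M-V/def2-TZVP//B3LYP-D3(BJ)/def2-SVP in the gas phase, in electronic energy, between the reactant and the product, each at its lowest located minimum. The blind forecast of -40.0 kcal/mol for the reaction energy in electronic energy between the reactant and the product, each at its lowest located minimum at ωB97M-V/def2-TZVP//B3LYP-D3(BJ)/def2-SVP in the gas phase came out 5.9 kcal/mol too high.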